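`C[N+:7](C)([C@H:1](C(N)=O)[CH3:5])[O-:4]`

H5-O4, H5-C5 and C1-N7: which of these are made and which are broken in `C[N+:7](C)([C@H:1](C(N)=O)[CH3:5])[O-:4]>>NC(=O)[CH:1]=[CH2:5].C[N:7](C)[OH:4]`?

As drawn, from left to right, this step is a Cope elimination.

H5-O4 is the new bond, while H5-C5 and C1-N7 are gone on the product side. H5 passes from C5 to O4, and C5-C1 rises to a double bond.

What is the molecule on the left? `[CH3:5][C@@H:1](C(N)=O)[N+:7](C)(C)[O-:4]` is an amine oxide. N7 bears a positive formal charge and O4 a negative one, and two methyl groups and C1 complete the four bonds at N7. C1 is a stereocentre holding the amide group, one hydrogen and C5, a methyl carbon that carries H5.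

What stands on the right? `[CH2:5]=[CH:1]C(N)=O` is acrylamide, with C1 and C5 as its alkene carbons and C5 as a methylene end. `C[N:7](C)[OH:4]` is a hydroxylamine: N7 holds two methyl groups and O4, and O4 carries the former H5. Neither molecule bears a formal charge.

The comparison is of electronic energies in the gas phase; reaction energies are differences between the separate, relaxed molecules of the two sides; the geometries come from B3LYP-D3(BJ)/def2-SVP and stay the same at both levels.

From B3LYP-D3(BJ)/def2-SVP to B3LYP-D3(BJ)/def2-TZVP this step's reaction energy goes from 15.1 kcal/mol to 10.9 kcal/mol: a shift of -4.2 kcal/mol.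

Over 61 counted steps of this class, the same change of level shifts the reaction energy by -3.0 kcal/mol in the median, by -4.3 kcal/mol to -2.0 kcal/mol in eight of ten; this step is among those counted and lies inside that span.

With a further step of this class in hand, its reaction energy at B3LYP-D3(BJ)/def2-SVP less 3.0 kcal/mol stands for the one at B3LYP-D3(BJ)/def2-TZVP, with a margin of 1.3 kcal/mol, as far as that span reaches from the median; that margin is on the change of level alone.

On this step: 15.1 kcal/mol less 3.0 kcal/mol gives 12.1 kcal/mol; the calculation at B3LYP-D3(BJ)/def2-TZVP has 10.9 kcal/mol; 1.2 kcal/mol apart, inside the margin.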